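In the azide `C=C[N:6]=[N+:8]=[N-:7]` the chain of three nitrogens runs N6, N8, N7. A vinyl group sits on N6, and N7, the terminal nitrogen, carries no substituent. In the alkene `CC(C)[C:3](C)=[CH2:9]` the double bond joins C9 and C3: C9 is a methylene end, and C3 carries a methyl group and an isopropyl group. So each molecule offers one reacting atom that bears carbon groups, N6 and C3, and one that bears none, N7 and C9.

Which atom binds which? The step as drawn is `C=C[N:6]=[N+:8]=[N-:7].CC(C)[C:3](C)=[CH2:9]>>C=C[N:6]1[N:8]=[N:7][C@@:3](C)(C(C)C)[CH2:9]1`. As drawn, from left to right, this step is a 1,3-dipolar cycloaddition of an azide to an alkene. The labels pair N6 with C9 and N7 with C3, so each atom that bears carbon groups meets one that bears none. Two new bonds form, N6-C9 and N7-C3.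

What else changes in the drawing? C9-C3 drops to a single bond, and N6-N8 drops to a single bond. N8-N7 is drawn double on both sides. The product `C=C[N:6]1[CH2:9][C@:3](C)(C(C)C)[N:7]=[N:8]1` has a ring of five atoms, and C3 in that ring keeps its methyl group and its isopropyl group. The vinyl group stays on N6, outside the ring.

Where do the geometries come from? The saddle point and the minima on both sides were optimised at B3LYP-D3(BJ)/def2-SVP, and the three other levels are single points on those geometries. At the saddle point the reacting atoms form a ring of five atoms. The level is B3LYP-D3(BJ)/def2-SVP in the gas phase, the energies are given in electronic energy and a barrier is counted from the separated molecules, unless something else is named.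

How far does the barrier differ from one level to another? Start with B3LYP/6-31G(d): going from B3LYP-D3(BJ)/def2-SVP to B3LYP/6-31G(d)//B3LYP-D3(BJ)/def2-SVP, in electronic energy in the gas phase, raises the barrier, counted from the separated molecules, by 6.4 kcal/mol. The second single point is B3LYP-D3(BJ)/6-31G(d): going from B3LYP-D3(BJ)/def2-SVP to B3LYP-D3(BJ)/6-31G(d)//B3LYP-D3(BJ)/def2-SVP, in electronic energy in the gas phase, moves the barrier, counted from the separated molecules, by 1.0 kcal/mol: the two values count as about the same. The third is M06-2X/6-311+G(d,p): going from B3LYP-D3(BJ)/def2-SVP to M06-2X/6-311+G(d,p)//B3LYP-D3(BJ)/def2-SVP, in electronic energy in the gas phase, raises the barrier, counted from the separated molecules, by 5.7 kcal/mol.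

How high, then, is the barrier at each level? With the saddle point and the minima on both sides kept as optimised at B3LYP-D3(BJ)/def2-SVP, the barrier in electronic energy above the separated molecules in the gas phase comes to 14.2 kcal/mol at B3LYP-D3(BJ)/def2-SVP, 20.6 kcal/mol at B3LYP/6-31G(d), 13.2 kcal/mol at B3LYP-D3(BJ)/6-31G(d) and 19.9 kcal/mol at M06-2X/6-311+G(d,p).

What lies between the two sides of the step in energy? The calculation gives a reaction energy that comes to -32.6 kcal/mol between the separate, relaxed molecules of the two sides, in electronic energy at B3LYP-D3(BJ)/def2-SVP in the gas phase. Beside it stands a reaction energy that comes to -26.3 kcal/mol between the separate, relaxed molecules of the two sides, in electronic energy at B3LYP/6-31G(d)//B3LYP-D3(BJ)/def2-SVP in the gas phase. Next comes a reaction energy that comes to -33.7 kcal/mol between the separate, relaxed molecules of the two sides, in electronic energy at B3LYP-D3(BJ)/6-31G(d)//B3LYP-D3(BJ)/def2-SVP in the gas phase. The last of the four is a reaction energy that comes to -36.2 kcal/mol between the separate, relaxed molecules of the two sides, in electronic energy at M06-2X/6-311+G(d,p)//B3LYP-D3(BJ)/def2-SVP in the gas phase.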